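Start with what sits on the reacting atoms in `CC(C)[N:1]=[N+:9]=[N-:5].C/[CH:8]=[CH:7]/OC(F)(F)F>>CC(C)[N:1]1[N:9]=[N:5][C@@H:8](C)[C@@H:7]1OC(F)(F)F`. N1 of the azide carries an isopropyl group, and N5 at the far end of the azide carries no group. C7 of the alkene carries the trifluoromethoxy group through its oxygen, and C8 carries a methyl group. Each alkene carbon also keeps one hydrogen.

As drawn, from left to right, this step is a 1,3-dipolar cycloaddition of an azide to an alkene.

N1-C7 and N5-C8 form, C7-C8 and N1-N9 drop to single bonds, and the atoms N1, N9, N5, C8 and C7 end up in a ring of five.

From these structures the forecaster reasoned that an azide would be a fairly unreactive partner. A substituent on each alkene carbon should add cost at both ends. The isopropyl group on N1 should hinder the approach slightly. The forecaster thought that the trifluoromethyl group would weaken the donation from oxygen. That weaker donation should keep the barrier up. Trading two pi bonds for two new single bonds should release energy. The forecaster judged that the new ring would give back some of that energy. Leaving out the zero-point correction should make the electronic figure a bit more negative.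

To put figures on this, unless something else is named, an energy here is an electronic energy at ωB97M-V/def2-TZVP on geometries from B3LYP-D3(BJ)/def2-SVP in the gas phase and a barrier is counted from the separated molecules. The calculation gives a barrier of 22.1 kcal/mol at ωB97M-V/def2-TZVP//B3LYP-D3(BJ)/def2-SVP in the gas phase, in electronic energy, above the separated molecules. The blind forecast of 25.0 kcal/mol for the barrier in electronic energy above the separated molecules at ωB97M-V/def2-TZVP//B3LYP-D3(BJ)/def2-SVP in the gas phase turned out 2.9 kcal/mol too high.

The two partners also form a complex at the reactant end of the path, and that minimum is a second starting point. The same saddle point also carries a barrier of 25.4 kcal/mol at ωB97M-V/def2-TZVP//B3LYP-D3(BJ)/def2-SVP in the gas phase, in electronic energy, above the complex of the two partners. The geometries come from another method, and the two starting points can be compared there too. Counted from the complex of the two partners the barrier in electronic energy at B3LYP-D3(BJ)/def2-SVP in the gas phase is 5.8 kcal/mol higher than counted from the separated molecules. The depth of the complex is no sharp number here: in a double-zeta basis close partners borrow each other's basis functions, and that lowers both the complex and the transition state by a few kcal/mol against the separated molecules.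

Now keep the structures fixed and change only the method. One set of structures, the saddle point and the minima on both sides as optimised at B3LYP-D3(BJ)/def2-SVP, gives a barrier in electronic energy above the separated molecules in the gas phase of 15.0 kcal/mol at B3LYP-D3(BJ)/def2-SVP, 24.5 kcal/mol at M06-2X/def2-TZVP, 20.1 kcal/mol at PBE0-D3(BJ)/def2-TZVP, 19.0 kcal/mol at ωB97X-D/def2-SVP and 22.1 kcal/mol at ωB97M-V/def2-TZVP. Measured against the geometry's own level, from B3LYP-D3(BJ)/def2-SVP to M06-2X/def2-TZVP//B3LYP-D3(BJ)/def2-SVP the barrier, counted from the separated molecules, rises by 9.5 kcal/mol; both barriers are in electronic energy in the gas phase. From B3LYP-D3(BJ)/def2-SVP to PBE0-D3(BJ)/def2-TZVP//B3LYP-D3(BJ)/def2-SVP the barrier, counted from the separated molecules, rises by 5.1 kcal/mol; both barriers are in electronic energy in the gas phase. Likewise, from B3LYP-D3(BJ)/def2-SVP to ωB97X-D/def2-SVP//B3LYP-D3(BJ)/def2-SVP the barrier, counted from the separated molecules, rises by 4.0 kcal/mol; both barriers are in electronic energy in the gas phase.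

Solvent comes last. Going from the gas phase to a conductor-like polarizable continuum model of acetonitrile at B3LYP-D3(BJ)/def2-SVP, in electronic energy, raises the barrier, counted from the separated molecules, by 1.7 kcal/mol. Going from the gas phase to the SMD (solvation model based on density) continuum model of acetonitrile at B3LYP-D3(BJ)/def2-SVP, in electronic energy, moves the barrier, counted from the separated molecules, by 0.1 kcal/mol: the two values count as about the same. For the second solvent, going from the gas phase to the SMD (solvation model based on density) continuum model of toluene at B3LYP-D3(BJ)/def2-SVP, in electronic energy, moves the barrier, counted from the separated molecules, by 0.6 kcal/mol: the two values count as about the same.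

That leaves the ring at the end of the path. The step ends with a reaction energy of -29.5 kcal/mol at ωB97M-V/def2-TZVP//B3LYP-D3(BJ)/def2-SVP in the gas phase, in electronic energy, between the minima at the two ends of the path. The geometry's own method returns a reaction energy of -24.6 kcal/mol at B3LYP-D3(BJ)/def2-SVP in the gas phase, in electronic energy, between the minima at the two ends of the path. The step also has a reaction energy of -35.7 kcal/mol at ωB97M-V/def2-TZVP//B3LYP-D3(BJ)/def2-SVP in the gas phase, in electronic energy, between the separate, relaxed molecules of the two sides. The blind forecast of -25.0 kcal/mol for the reaction energy in electronic energy between the separate, relaxed molecules of the two sides at ωB97M-V/def2-TZVP//B3LYP-D3(BJ)/def2-SVP in the gas phase turned out 10.7 kcal/mol too high.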